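`C/[N:3]=[CH:5]/[C:2](C1CCC1)=[C:7](/C)[CH3:8]>>C[NH:3]/[CH:5]=[C:2](/C1CCC1)[C:7](C)=[CH2:8]`

`C[Si](C)(C)[C:2](/[CH:5]=[N:3]/C)=[C:7](\C)[CH3:8]>>C[Si](C)(C)/[C:2](=[CH:5]/[NH:3]C)[C:7](C)=[CH2:8]`

Read from left to right, both reactions drawn here are of one class: each is a [1,5] sigmatropic shift of hydrogen from a methyl group, cis to the imine carbon and facing the lone pair of nitrogen, to the nitrogen of a 1-azadiene, giving a dienamine.

One group separates the two starting molecules: C2 carries a cyclobutyl ring in the cyclobutyl member and a trimethylsilyl group in the trimethylsilyl member. The cyclobutyl ring has four carbons and is attached through one of them; the trimethylsilyl group is attached through silicon, which carries three methyl groups. The rest is common to both. Each starting molecule is an imine with a methyl group on N3 and one hydrogen on C5. C5 is joined to C2, and C2 is double-bonded to C7. C7 carries two methyl groups, and one of them, C8, holds the hydrogen that moves, H8. In both reactions the H8-N3 bond forms and the H8-C8 bond breaks. C5-N3 drops to a single bond, C7-C2 drops to a single bond, C2-C5 rises to a double bond, and C8-C7 rises to a double bond. The changed group sits on C2, the middle atom of the chain N3, C5, C2, C7, C8, two bonds from N3 and two bonds from C8. Each product is a dienamine: N3 bears its methyl group and the former H8, and C8 is a methylene end.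

For either member a barrier is the height above the reactant at its lowest located minimum; the barriers are given in electronic energy, in the gas phase; each structure is the one optimised at B3LYP-D3(BJ)/def2-SVP, whatever the level of its energy; which barrier is the lower is said only for gaps over 1.0 kcal/mol.

At B3LYP-D3(BJ)/def2-SVP the calculation gives 23.8 kcal/mol for the cyclobutyl member and 22.2 kcal/mol for the trimethylsilyl member, a gap of 1.6 kcal/mol with the trimethylsilyl member as the lower.

At ωB97M-V/def2-TZVP the barrier is 27.7 kcal/mol for the cyclobutyl member and 26.7 kcal/mol for the trimethylsilyl member: the two lie 1.0 kcal/mol apart, too close to call.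

With the change of level the cyclobutyl member's barrier moves by +3.9 kcal/mol and the trimethylsilyl member's by +4.5 kcal/mol; the gap between the two, counted as the trimethylsilyl member's barrier less the cyclobutyl member's, changes from -1.6 kcal/mol to -1.0 kcal/mol, by 0.6 kcal/mol.

Taking the counted pairs of the class together, 59 pairs of 47 reactions, a single barrier moves by a median of 3.9 kcal/mol, the gap of a pair by a median of 0.3 kcal/mol, signs left aside; eight of ten gaps stay within 0.8 kcal/mol; among the 44 pairs with a called gap at B3LYP-D3(BJ)/def2-SVP the order is the same at ωB97M-V/def2-TZVP for 39, the other way round for none and too close to call for 5; the count takes in this pair too.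

For a further pair of this class, the gap at ωB97M-V/def2-TZVP is estimated as the gap at B3LYP-D3(BJ)/def2-SVP, plus or minus 0.8 kcal/mol in eight cases of ten; the barriers themselves move at least twice as far: 3.9 kcal/mol in the median against 0.3 kcal/mol; how true either level is lies outside these numbers.

With 0.6 kcal/mol, the move of this pair's gap lies within the allowance of 0.8 kcal/mol; the order of the two is called at B3LYP-D3(BJ)/def2-SVP and too close to call at ωB97M-V/def2-TZVP.

How often such an estimate holds was counted on some computed cases of the class; for further cases it may hold less often.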